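`C[CH:4]=[N+:2]=[N-:9].CCOC(=O)C[C:5]#[CH:3]>>CCOC(=O)C[C:5]1=[CH:3][N:9]=[N:2][C@@H:4]1C`

`[CH2:4]=[N+:2]=[N-:9].CCOC(=O)C[C:5]#[CH:3]>>CCOC(=O)C[C:5]1=[CH:3][N:9]=[N:2][CH2:4]1`

Taken from left to right as drawn, the one reaction is a 1,3-dipolar cycloaddition of a diazo compound to an alkyne and so is the other.

The single change between the two reactions is one group on C4: the methyl member carries a methyl group there, and the hydrogen member carries a hydrogen atom in its place. The left-hand side of each reaction holds two separate molecules. One is a diazo compound, in which C4 is doubly bonded to N2 and N2 doubly bonded to N9, with a positive formal charge on N2 and a negative one on N9. The other is an alkyne with the triple bond C5-C3, where C3 is the terminal carbon and C5 bears the methylene group that links it to the ester group. The right-hand side holds one neutral molecule with a ring of five atoms: C4, N2, N9, C3 and C5. In both members, the right-hand side has two new bonds, C4-C5 and N9-C3. C4-N2 drops to a single bond, C5-C3 drops to a double bond, and the formal charges on N2 and N9 are gone. The varied group sits directly on C4, an atom whose bonds change, on each side of the reaction. On the left-hand side, C4 is the diazo carbon; on the right-hand side, it is the ring carbon bonded to N2 and C5.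

The same structures, those optimised in the gas phase, are used in both media; the four reaction energies are electronic energies, computed at B3LYP-D3(BJ)/def2-SVP; both reaction energies are defined alike: the difference between the separate, relaxed molecules of the two sides, with the left-hand side subtracted; which member has the lower, that is the more negative, reaction energy is said only for differences above 1.0 kcal/mol.

Taken in the gas phase, the reaction energy is -59.1 kcal/mol in the methyl member's case and -57.0 kcal/mol in the hydrogen member's: the methyl member is lower in reaction energy by 2.1 kcal/mol.

In a conductor-like polarizable continuum model of acetonitrile the reaction energy of the methyl member is -59.2 kcal/mol and that of the hydrogen member -57.5 kcal/mol: a difference of 1.7 kcal/mol, and the methyl member lies lower.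

The difference, the hydrogen member's reaction energy less the methyl member's, is what a formal exchange would cost or give: the hydrogen member's reaction forwards together with the methyl member's backwards.

Putting the conductor-like model of acetonitrile in place of the gas phase shifts the methyl member's reaction energy by -0.1 kcal/mol and the hydrogen member's by -0.5 kcal/mol; with its sign, the difference is +2.1 kcal/mol before and +1.7 kcal/mol after the change, 0.4 kcal/mol apart.

In this class, where 329 pairs of 315 reactions are counted, signs aside, the median is 1.0 kcal/mol for a reaction energy's shift and 0.6 kcal/mol for a difference's change, and 1.6 kcal/mol bounds the change in eight pairs out of ten; for the 261 pairs that can be ranked in the gas phase, the ranking in the conductor-like model of acetonitrile is the same in 227, reversed in none and too close to call in 34; that count includes this pair.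

On a further pair from this class, estimate the difference in the conductor-like model of acetonitrile by the one in the gas phase; eight times out of ten the two lie within 1.6 kcal/mol; the ranking is kept in 227 of 261 ranked pairs; the 0.6 kcal/mol of a difference compares with 1.0 kcal/mol for a reaction energy on its own: larger, though not double; whether the continuum model is right in itself, these counts do not say.

Held against that rule, this pair's difference changes by 0.4 kcal/mol, within the rule's 1.6 kcal/mol; in the gas phase as in the conductor-like model of acetonitrile, the lower reaction energy belongs to the methyl member.

How often such an estimate holds was counted on some computed cases of the class; for further cases it may hold less often.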